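Two methyl groups on one ring carbon, a para-nitrophenyl group on its neighbour and a carbonyl group on its other side: these are the groups that stand on or next to the reacting atoms in `C[C:6]1(C)[C:5](=O)[O:9][C@H:7]1c1ccc([N+](=O)[O-])cc1>>C[C:6](C)=[CH:7]c1ccc([N+](=O)[O-])cc1.O=[C:5]=[O:9]`. The step drawn here, read from left to right, is a loss of carbon dioxide from a beta-lactone ([2+2] cycloreversion to an alkene). The reactant is built on a four-membered ring of C5, C6, C7 and O9. C5 is the carbonyl carbon: it bears an exocyclic oxygen, drawn with a double bond, and is joined to the ring oxygen O9 and to C6. C6 is a quaternary carbon, with its two methyl groups beside its ring bonds to C5 and C7. C7 is the one ring carbon that bears a hydrogen; it also carries the aryl ring, which has its nitro group para to C7, and it is drawn with a defined configuration. O9 has two bonds, both in the ring, to C5 and to C7. Two bonds break in this step, C6-C5 and C7-O9, and these two share no atom. The four ring atoms part into two pairs. C6-C7 rises to a double bond in the alkene, where C6 bears the two methyl groups and C7 bears the hydrogen and the aryl ring, and C7 is no longer a stereocentre. O9-C5 rises to a double bond in carbon dioxide, where C5 now bears two doubly bonded oxygens. No bond to hydrogen changes, and the methyl groups and the nitro group keep all their bonds. Counted from the reactant at its lowest located minimum: electronic energies, gas phase, geometries from B3LYP-D3(BJ)/def2-SVP throughout. -0.6 kcal/mol: by so much this step's barrier moves from B3LYP/def2-SVP, 39.8 kcal/mol, to B3LYP-D3(BJ)/def2-SVP, 39.2 kcal/mol. Over 167 steps of the class, computed alike, that change has a median of -0.8 kcal/mol; its middle eight tenths run from -1.3 kcal/mol to -0.5 kcal/mol: this step lies inside that span. Add the class's median to a barrier at B3LYP/def2-SVP: in eight of ten or more of these steps the sum lay within 0.5 kcal/mol of the barrier at B3LYP-D3(BJ)/def2-SVP; on a next step of the class allow for as much. On this step itself 39.8 kcal/mol with the median added gives 39.0 kcal/mol, 0.2 kcal/mol from the 39.2 kcal/mol at B3LYP-D3(BJ)/def2-SVP: within that allowance; taken as it is, the barrier at B3LYP/def2-SVP misses that at B3LYP-D3(BJ)/def2-SVP by 0.6 kcal/mol; this step is one of the 167 steps counted.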